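Question: for the double hydrogen transfer that turns `CC(C)([CH2:3][NH2:2])[C:7](=[O:5])O` into `[H]/N=C/C(C)(C)C(O)O`, how does the barrier differ among the levels applied to its saddle point?

Answer: At the saddle point the reacting atoms form a ring of six atoms: H2, N2, C3, H3, C7 and O5. The labelled reaction is `CC(C)([C:7](O)=[O:5])[CH2:3][NH2:2]>>[H]/[N:2]=[CH:3]/C(C)(C)[CH:7](O)[OH:5]`. In the reactant, N2 carries H2 and is bonded to C3, which carries H3. C3 is linked through the quaternary carbon with its two methyl groups to C7, the carbon of the acid group, and C7 is doubly bonded to O5. Two hydrogens change place in this step. C3-H3 breaks and C7-H3 forms, which moves H3 from the methylene carbon to the acid carbon. N2-H2 breaks and O5-H2 forms, which moves H2 from nitrogen to oxygen. C3-N2 rises to a double bond, and C7-O5 drops to a single bond. The product is an imine whose other end, C7, bears two hydroxyl groups and H3.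

The saddle point and the minima on both sides were optimised at B3LYP-D3(BJ)/def2-SVP in the gas phase; every other level is a single point on those geometries. Throughout this answer, energies are given in electronic energy at B3LYP-D3(BJ)/def2-SVP in the gas phase, unless something else is named, and a barrier is counted from the minimum at the reactant end of the path.

Three things are open. What does the dispersion term do to the barrier? What does the change to M06-2X/def2-TZVP do to it? How high is the barrier at each level?

The shifts are taken before the barriers. On the dispersion term, at B3LYP-D3(BJ)/def2-SVP, in electronic energy, the D3(BJ) dispersion term moves the barrier, counted from the minimum at the reactant end of the path, by 0.4 kcal/mol, which counts as about the same. For the other level, in electronic energy in the gas phase, the change from B3LYP-D3(BJ)/def2-SVP to M06-2X/def2-TZVP//B3LYP-D3(BJ)/def2-SVP raises the barrier, counted from the minimum at the reactant end of the path, by 5.3 kcal/mol.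

Now the barriers themselves: the barrier in electronic energy above the minimum at the reactant end of the path in the gas phase, always with the saddle point and the minima on both sides as optimised at B3LYP-D3(BJ)/def2-SVP, comes to 67.7 kcal/mol at B3LYP-D3(BJ)/def2-SVP, 68.1 kcal/mol at B3LYP/def2-SVP and 73.0 kcal/mol at M06-2X/def2-TZVP.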